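`C[CH-:2][NH+:7]=[CH2:9].C[C@@H:6]1O[CH2:3]1`

Two carbon-carbon bonds have to be made in this step, C6-C2 and C3-C9, and one has to be broken, C6-C3, the bond between the two carbons of the three-membered ring of `C[C@H:6]1[CH2:3]O1`. The other reactant, `[CH2:9]=[NH+:7][CH-:2]C`, holds C2, with a formal negative charge, and N7, with a formal positive charge, and N7 is doubly bonded to C9. In the same step C9-N7 drops to a single bond. The oxygen of `C[C@H:6]1[CH2:3]O1` stays attached to both C3 and C6. In `C[CH:2]1[NH:7][CH2:9][CH2:3]O[CH:6]1C` the ring runs from C2 through N7, C9, C3, the oxygen and C6 back to C2, so six atoms make up the ring, with a methyl group on C2 and another on C6.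

At the saddle point the reacting atoms C2, N7, C9, C3 and C6 form a ring of five atoms. That saddle point and the minima on both sides were optimised at B3LYP-D3(BJ)/def2-SVP, and M06-2X/def2-TZVP and ωB97M-V/def2-TZVP are single points on those same geometries. How high is the barrier for this step, and by how much does the number differ from one of these levels to another? Unless something else is named, an energy here is an electronic energy at B3LYP-D3(BJ)/def2-SVP in the gas phase, and a barrier is counted from the separated molecules.

Take the shifts first. In electronic energy in the gas phase, the change from B3LYP-D3(BJ)/def2-SVP to M06-2X/def2-TZVP//B3LYP-D3(BJ)/def2-SVP raises the barrier, counted from the separated molecules, by 5.6 kcal/mol. The other single point comes next, and in electronic energy in the gas phase, the change from B3LYP-D3(BJ)/def2-SVP to ωB97M-V/def2-TZVP//B3LYP-D3(BJ)/def2-SVP raises the barrier, counted from the separated molecules, by 4.8 kcal/mol.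

For the barriers themselves, keeping the structures of the saddle point and of the minima on both sides as B3LYP-D3(BJ)/def2-SVP gave them, the barrier in electronic energy above the separated molecules in the gas phase is 43.3 kcal/mol at B3LYP-D3(BJ)/def2-SVP, 48.8 kcal/mol at M06-2X/def2-TZVP and 48.0 kcal/mol at ωB97M-V/def2-TZVP.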